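The bonds to make and break in `C[B:8](C)[C@@H:2]1[CH:1]=[CH:6][CH:7]=[C:9]1F>>C[B:8](C)[C@:9]1(F)[CH:2]=[CH:1][CH:6]=[CH:7]1`: B8-C9 forms and B8-C2 breaks. Reading the reactant: B8 carries two methyl groups and is bonded to C2, which also holds a hydrogen. The fluorine is on C9, and C9 is bonded to C2 in the five-membered ring. So the boron has to pass from C2 to its ring neighbour C9, and the product has boron and fluorine on the same carbon, while C2 keeps its hydrogen. Ring bookkeeping: C9-C7 drops to a single bond and C6-C1 drops to a single bond, while C2-C1 rises to a double bond and C7-C6 rises to a double bond.

The step drawn here, read from left to right, is a [1,5]-sigmatropic shift of a boryl group around a cyclopentadiene ring.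

Geometries: the saddle point and the minima on both sides were optimised at B3LYP-D3(BJ)/def2-SVP in gas phase, and every other level here is a single point on those geometries. Open points for later me: how high is the barrier at the geometry's own level? What does each other level give for this same saddle point? And how far does each of those numbers lie from the geometry's own?

Unless something else is named, an energy here is an electronic energy at B3LYP-D3(BJ)/def2-SVP in the gas phase, and a barrier is counted from the reactant at its lowest located minimum.

For this step the calculation has an 11.6 kcal/mol barrier in electronic energy above the reactant at its lowest located minimum at B3LYP-D3(BJ)/def2-SVP in the gas phase. Keeping that basis set, the next level gives an 11.9 kcal/mol barrier in electronic energy above the reactant at its lowest located minimum at B3LYP/def2-SVP//B3LYP-D3(BJ)/def2-SVP in the gas phase. Swapping the basis set on the geometry's own level brings an 11.4 kcal/mol barrier in electronic energy above the reactant at its lowest located minimum at B3LYP-D3(BJ)/6-31G(d)//B3LYP-D3(BJ)/def2-SVP in the gas phase. One of the two remaining levels gives a 12.6 kcal/mol barrier in electronic energy above the reactant at its lowest located minimum at ωB97X-D/6-311+G(d,p)//B3LYP-D3(BJ)/def2-SVP in the gas phase. The other one gives a 12.7 kcal/mol barrier in electronic energy above the reactant at its lowest located minimum at ωB97X-D/def2-TZVP//B3LYP-D3(BJ)/def2-SVP in the gas phase.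

Now the reaction energies, with the levels in the same order. The geometry's own level has a reaction energy in electronic energy between the separate, relaxed molecules of the two sides at B3LYP-D3(BJ)/def2-SVP in the gas phase that comes to 6.8 kcal/mol. Next stands a reaction energy in electronic energy between the separate, relaxed molecules of the two sides at B3LYP/def2-SVP//B3LYP-D3(BJ)/def2-SVP in the gas phase that comes to 7.0 kcal/mol. The swapped basis set brings a reaction energy in electronic energy between the separate, relaxed molecules of the two sides at B3LYP-D3(BJ)/6-31G(d)//B3LYP-D3(BJ)/def2-SVP in the gas phase that comes to 6.0 kcal/mol. The remaining two levels give a reaction energy in electronic energy between the separate, relaxed molecules of the two sides at ωB97X-D/6-311+G(d,p)//B3LYP-D3(BJ)/def2-SVP in the gas phase that comes to 6.4 kcal/mol, and a reaction energy in electronic energy between the separate, relaxed molecules of the two sides at ωB97X-D/def2-TZVP//B3LYP-D3(BJ)/def2-SVP in the gas phase that comes to 7.2 kcal/mol.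

Back to the barrier, for the third open point, level by level against the geometry's own. Begin with the level that shares its basis set: going from B3LYP-D3(BJ)/def2-SVP to B3LYP/def2-SVP//B3LYP-D3(BJ)/def2-SVP, in electronic energy in the gas phase, moves the barrier, counted from the reactant at its lowest located minimum, by 0.3 kcal/mol, which counts as about the same. For the swapped basis set, going from B3LYP-D3(BJ)/def2-SVP to B3LYP-D3(BJ)/6-31G(d)//B3LYP-D3(BJ)/def2-SVP, in electronic energy in the gas phase, moves the barrier, counted from the reactant at its lowest located minimum, by 0.2 kcal/mol, which counts as about the same. Of the remaining two, going from B3LYP-D3(BJ)/def2-SVP to ωB97X-D/6-311+G(d,p)//B3LYP-D3(BJ)/def2-SVP, in electronic energy in the gas phase, moves the barrier, counted from the reactant at its lowest located minimum, by 1.0 kcal/mol, which counts as about the same. Finally, going from B3LYP-D3(BJ)/def2-SVP to ωB97X-D/def2-TZVP//B3LYP-D3(BJ)/def2-SVP, in electronic energy in the gas phase, raises the barrier, counted from the reactant at its lowest located minimum, by 1.1 kcal/mol.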